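`Fc1cccc([C@:3]23O[C@H:8]([CH:7]=[CH:1]2)[C:9](C(F)(F)F)=[C:5]3C(F)(F)F)c1>>Fc1cccc(-[c:3]2o[cH:8][c:9](C(F)(F)F)[c:5]2C(F)(F)F)c1.[CH:1]#[CH:7]`

`FC(F)(F)[C:9]1=[C:5](C(F)(F)F)[C@:3]2(c3ccccc3Cl)O[C@H:8]1[CH:7]=[CH:1]2>>FC(F)(F)[c:9]1[c:5](C(F)(F)F)[c:3](-c2ccccc2Cl)o[cH:8]1.[CH:1]#[CH:7]`

The two reactions drawn here belong to one class: read from left to right, each is a retro-Diels-Alder loss of an alkyne from a 7-oxanorbornadiene to a furan.

The bicyclic core is common to the 3-fluorophenyl member and the 2-chlorophenyl member, and the atom labels carry across. Each molecule has bridgeheads C3 and C8, linked by three bridges. One is a lone oxygen. One is the pair C1 and C7, joined by a double bond, with C1 bonded to C3 and C7 bonded to C8. The third is the pair C5 and C9, also joined by a double bond, with C5 bonded to C3 and C9 bonded to C8. C5 and C9 each carry a trifluoromethyl group, and C8 carries a hydrogen.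

In both members, two bonds break: C3-C1 and C8-C7. The drawing has no new bond between atoms that started apart. C3-C5 rises to a double bond, C9-C8 rises to a double bond, and C5-C9 drops to a single bond. C7-C1 is drawn as a triple bond in the product.

The oxygen stays bonded to C3 and C8. It closes a five-membered ring with C3, C5, C9 and C8, and that ring is the furan product. The second product is acetylene, made of C1 and C7.

The one group that changes is the aryl ring on C3, an atom that gives up its bond to C1. A ring carbon of that group is bonded directly to C3. The 3-fluorophenyl member has fluorine meta to that ring carbon, and the 2-chlorophenyl member has chlorine ortho to it. The aryl ring stays on C3 in the furan.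

The geometries come from B3LYP-D3(BJ)/def2-SVP for both kinds of energy, the harmonic frequencies from the same level; the level B3LYP-D3(BJ)/def2-SVP and the gas phase apply to every barrier here; the two barriers have the same kind of zero: the reactant at its lowest located minimum; two barriers that lie 1.0 kcal/mol or less apart count as too close to call; 298.15 K and 1 atm, ideal gas, are the conditions of the free energies.

The 3-fluorophenyl member comes to a barrier of 34.0 kcal/mol in electronic energy, the 2-chlorophenyl member to one of 36.3 kcal/mol: the 3-fluorophenyl member has the lower barrier, by 2.3 kcal/mol.

In free energy, the 3-fluorophenyl member has a barrier of 31.3 kcal/mol and the 2-chlorophenyl member one of 33.4 kcal/mol: the 3-fluorophenyl member has the lower barrier, by 2.1 kcal/mol.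

The change from electronic energy to free energy moves the 3-fluorophenyl member's barrier by -2.7 kcal/mol and the 2-chlorophenyl member's by -2.9 kcal/mol; taken as the 2-chlorophenyl member's barrier less the 3-fluorophenyl member's, the gap is +2.3 kcal/mol in electronic energy and +2.1 kcal/mol in free energy, a move of 0.2 kcal/mol.

Among 202 counted pairs that 157 reactions of the class form, 3.7 kcal/mol is the median size of a barrier's move and 0.2 kcal/mol that of a gap's; eight of ten gaps move by 0.5 kcal/mol or less; the order that is called in electronic energy, in 95 pairs, stands in free energy in 82, is turned round in none and is too close to call in 13; this pair is among those counted.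

If a further pair of this class is in question, the gap in free energy is estimated as the gap in electronic energy, plus or minus 0.5 kcal/mol in eight cases of ten; the barriers themselves move at least twice as far: 3.7 kcal/mol in the median against 0.2 kcal/mol; how true the harmonic treatment is lies outside these numbers.

The gap of this pair moves by 0.2 kcal/mol, which lies within the 0.5 kcal/mol that covers eight cases of ten; the order of the two holds, with the 3-fluorophenyl member the lower in electronic energy as in free energy.

How often such an estimate holds was counted on some computed cases of the class; for further cases it may hold less often.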